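`O=[C:6]([CH:1]=[N+:2]=[N-:9])[CH2:7]CC1CCC1>>[N:9]#[N:2].O=[C:6]=[CH:1][CH2:7]CC1CCC1`

`O=[C:6]([CH:1]=[N+:2]=[N-:9])[CH2:7]CBr>>[N:9]#[N:2].O=[C:6]=[CH:1][CH2:7]CBr`

Each of the two reactions drawn here, read from left to right, is a Wolff rearrangement.

The cyclobutyl member and the bromo member differ in a single group: the cyclobutyl member has a four-membered carbon ring where the bromo member has a bromine atom, and the rest of the reactant is the same in both. Each reactant is a diazo ketone. The carbonyl carbon C6 bears the oxygen and two carbon neighbours. One is C1, the diazo carbon, which carries one hydrogen and the nitrogen atoms N2 and N9. The other is C7, a methylene carbon bonded to a second methylene carbon, and that second carbon carries the varied group. In both reactions the C1-N2 bond breaks, and N2 and N9 depart as dinitrogen. The C7-C6 bond breaks and the C7-C1 bond forms, so C7 passes from C6 to C1. The C6-C1 bond rises to a double bond, and the N2-N9 bond to a triple bond. The varied group therefore stands on the carbon next to C7, an atom whose bonds change, and none of the bonds of its own carbon changes. The products of each reaction are dinitrogen and a ketene, in which C6 is doubly bonded to the oxygen and to C1, and C1 carries the chain with the varied group at its end.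

Every barrier below is computed at B3LYP-D3(BJ)/def2-SVP in the gas phase; each structure is optimised at B3LYP-D3(BJ)/def2-SVP, and the harmonic frequencies are computed on it at the same level; no lower barrier is named where the two lie within 1.0 kcal/mol; both members' barriers are counted from the reactant at its lowest located minimum; the free energies are for 298.15 K, each molecule taken as an ideal gas at 1 atm.

The barriers in electronic energy are 43.6 kcal/mol for the cyclobutyl member and 44.7 kcal/mol for the bromo member: the cyclobutyl member has the lower barrier, by 1.1 kcal/mol.

In free energy, the cyclobutyl member has a barrier of 38.8 kcal/mol and the bromo member one of 39.6 kcal/mol, a gap of 0.8 kcal/mol: too close to call.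

Going from electronic energy to free energy, the barrier of the cyclobutyl member moves by -4.8 kcal/mol, that of the bromo member by -5.1 kcal/mol; the bromo member's barrier less the cyclobutyl member's makes a gap of +1.1 kcal/mol before the change and of +0.8 kcal/mol after, a move of 0.3 kcal/mol.

Across 65 counted pairs of 69 reactions in this class, a gap moves by 1.0 kcal/mol in the median where a barrier moves by 5.0 kcal/mol (sizes alone), and by 1.9 kcal/mol or less in eight pairs of ten; 24 of the pairs have a gap that is called in electronic energy: in free energy the order is kept in 16 of these, turned round in 1 and too close to call in 7; this pair is one of those counted.

Should a further pair of this class come up, the gap in free energy is usually found within 1.9 kcal/mol of the gap in electronic energy; the barriers themselves move at least twice as far: 5.0 kcal/mol in the median against 1.0 kcal/mol; none of these numbers says how accurate the harmonic treatment is.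

The gap of this pair moves by 0.3 kcal/mol, which lies within the 1.9 kcal/mol that covers eight cases of ten; and the order that is called in electronic energy cannot be called in free energy.

How often such an estimate holds was counted on some computed cases of the class; for further cases it may hold less often.

Outside that comparison, on the same geometries, the more reliable ωB97M-V/def2-TZVP gives electronic barriers of 33.4 kcal/mol for the cyclobutyl member and 34.5 kcal/mol for the bromo member.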